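What happens to the atoms in this step, and how far does its barrier depend on the way it is computed?

Let us take it slowly and begin with the groups in the drawing: `C[C:6]1=[C:5](Cl)[C:7](=[O:2])[C:10](=[O:8])[O:4]1>>C[C:6]([C:5](Cl)=[C:7]=[O:2])=[O:4].[C-:10]#[O+:8]`. The step drawn here, read from left to right, is a loss of carbon monoxide from a furan-2,3-dione to an alpha-oxoketene.

The reactant holds a ring of five atoms: C6, C5, C7, C10 and O4. O4 is the one ring oxygen, and it joins C6 to C10. C6 bears a methyl group, and its neighbour C5 bears a chlorine atom. The ring's carbon-carbon double bond, C5-C6, is drawn between these two substituted carbons. Beside C5 stands C7, a carbonyl carbon with its oxygen O2. Beside C7 stands C10, a second carbonyl carbon with its oxygen O8. The two carbonyl groups are therefore direct neighbours, and C10 is bonded to three atoms: C7, O8 and the ring oxygen O4.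

Now take the bonds in turn. Two bonds break, and both of them are at C10: O4-C10 and C10-C7. The ring opens, and C10 keeps O8 as its one partner. C10-O8 rises to a triple bond, and this pair is the carbon monoxide on the right of the arrow. In the open chain, O4 stays on C6, and O4-C6 rises to a double bond, giving a ketone carbonyl at the carbon that bears the methyl group. C5-C6 drops to a single bond. C7-C5 rises to a double bond, and C5, still bearing its chlorine atom, is now joined by that bond to C7, which bears O2 as its only other partner.

Both barriers are electronic energies in the gas phase, counted from the reactant at its lowest located minimum, on geometries from B3LYP-D3(BJ)/def2-SVP. -0.2 kcal/mol: by so much this step's barrier moves from B3LYP-D3(BJ)/def2-SVP, 30.7 kcal/mol, to ωB97M-V/def2-TZVP, 30.5 kcal/mol. The 219 steps of its class computed alike show -0.5 kcal/mol in the median for that change, eight of ten between -2.4 kcal/mol and +0.3 kcal/mol: this step lies inside that span. A small median move, -0.5 kcal/mol: on a next step of this class computed alike allow for 1.9 kcal/mol around the barrier at B3LYP-D3(BJ)/def2-SVP with the median added: so near the sum came to the barrier at ωB97M-V/def2-TZVP in eight of ten or more of these steps. Held against this step: the sum, 30.2 kcal/mol, lies 0.3 kcal/mol from the barrier at ωB97M-V/def2-TZVP, 30.5 kcal/mol: inside the allowance.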